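`Br[c:8]1o[cH:1][cH:5][cH:9]1.O=C1C=C(Cl)C(=O)[CH:3]=[CH:7]1`

Let us look at what is on the board. Bromine sits on C8, right beside the ring oxygen of the furan, while C1, C5 and C9 each carry hydrogen; on the quinone ring, C3 and C7 each carry hydrogen and each stands next to a carbonyl carbon, and chlorine sits on the other ring double bond: `Br[c:8]1o[cH:1][cH:5][cH:9]1.O=C1C=C(Cl)C(=O)[CH:3]=[CH:7]1>>O=C1C=C(Cl)C(=O)[C@@H:3]2[C@H:1]3O[C@:8](Br)([CH:9]=[CH:5]3)[C@H:7]12`.

As drawn, from left to right, this step is a Diels-Alder reaction.

Reading the drawing, C8-C7 and C1-C3 are the new bonds, C9-C5 rises to a double bond, and C8-C9, C5-C1 and C7-C3 each drop to a single bond. The reacting atoms form a ring of six atoms in the transition state.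

What would we expect from this? The forecaster reasoned that the quinone should be a strong dienophile. It thought the furan should react sluggishly, since it would give up the stabilisation of its ring. The barrier would sit below that of a simple diene with an unactivated alkene, but it would be pushed up by that loss and by the bromine at C8. Trading two pi bonds for two sigma bonds should release plenty of energy, but the lost ring stabilisation and the tension of the oxygen-bridged product should give much of it back. The bromine at the bridgehead would add a further cost.

We need a convention before we quote any energy: here the level is ωB97M-V/def2-TZVP//B3LYP-D3(BJ)/def2-SVP in the gas phase, energies are told in electronic energy and a barrier is measured from the separated molecules, save where something else is named. The climb to the saddle point comes out as a barrier of 13.7 kcal/mol in electronic energy above the separated molecules at ωB97M-V/def2-TZVP//B3LYP-D3(BJ)/def2-SVP in the gas phase. As to the height of that saddle point, the blind forecast of 14.0 kcal/mol for the barrier in electronic energy above the separated molecules at ωB97M-V/def2-TZVP//B3LYP-D3(BJ)/def2-SVP in the gas phase proved 0.3 kcal/mol too high, which counts as a hit.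

Now we walk through the kinds of energy for this one saddle point. Next comes a barrier of 14.5 kcal/mol in electronic energy with zero-point energy above the separated molecules at ωB97M-V/def2-TZVP//B3LYP-D3(BJ)/def2-SVP in the gas phase. The enthalpy of activation is the heat it costs, at constant pressure, to take the starting molecules to the saddle point. For that quantity we write a barrier of 14.0 kcal/mol in enthalpy above the separated molecules at ωB97M-V/def2-TZVP//B3LYP-D3(BJ)/def2-SVP in the gas phase. Turning to free energy, we reach a barrier of 28.1 kcal/mol in free energy (harmonic, 1 atm) above the separated molecules at ωB97M-V/def2-TZVP//B3LYP-D3(BJ)/def2-SVP in the gas phase. Treating the low modes in another way gives a barrier of 28.9 kcal/mol in free energy (low modes after Grimme, 1 atm) above the separated molecules at ωB97M-V/def2-TZVP//B3LYP-D3(BJ)/def2-SVP in the gas phase. The other standard state brings a barrier of 26.2 kcal/mol in free energy (harmonic, 1 M) above the separated molecules at ωB97M-V/def2-TZVP//B3LYP-D3(BJ)/def2-SVP in the gas phase. Both changes at once bring a barrier of 27.0 kcal/mol in free energy (low modes after Grimme, 1 M) above the separated molecules at ωB97M-V/def2-TZVP//B3LYP-D3(BJ)/def2-SVP in the gas phase.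

So far we have kept one zero. From where else can we count? The two partners can meet in a minimum at the reactant end of the path, and there we read a barrier of 21.0 kcal/mol in electronic energy above the complex of the two partners at ωB97M-V/def2-TZVP//B3LYP-D3(BJ)/def2-SVP in the gas phase. Its free-energy counterpart is a barrier of 23.5 kcal/mol in free energy (harmonic, 1 M) above the complex of the two partners at ωB97M-V/def2-TZVP//B3LYP-D3(BJ)/def2-SVP in the gas phase. Counted from the complex of the two partners the barrier in electronic energy at B3LYP-D3(BJ)/def2-SVP in the gas phase is 10.2 kcal/mol higher than counted from the separated molecules. The depth of the complex is no sharp number here: in a double-zeta basis close partners borrow each other's basis functions, and that lowers both the complex and the transition state by a few kcal/mol against the separated molecules.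

Where does the step lead? The calculation has a reaction energy of -13.4 kcal/mol in electronic energy between the separate, relaxed molecules of the two sides at ωB97M-V/def2-TZVP//B3LYP-D3(BJ)/def2-SVP in the gas phase. The blind forecast of -12.0 kcal/mol for the reaction energy in electronic energy between the separate, relaxed molecules of the two sides at ωB97M-V/def2-TZVP//B3LYP-D3(BJ)/def2-SVP in the gas phase proved 1.4 kcal/mol too high, which counts as a hit. The path shows a reaction energy of -6.1 kcal/mol in electronic energy between the minima at the two ends of the path at ωB97M-V/def2-TZVP//B3LYP-D3(BJ)/def2-SVP in the gas phase. We also find a reaction energy of 1.8 kcal/mol in electronic energy between the minima at the two ends of the path at B3LYP-D3(BJ)/def2-SVP in the gas phase.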